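`COc1ccc([C:8]#[N+:6][CH2-:4])cc1.FC(F)(F)[CH:9]=[CH2:5]`

Two bonds have to be made in this step: C8-C9 forms and C4-C5 forms, and in the same step C9-C5 drops to a single bond. The whole change is `COc1ccc([C:8]#[N+:6][CH2-:4])cc1.FC(F)(F)[CH:9]=[CH2:5]>>COc1ccc([C:8]2=[N:6][CH2:4][CH2:5][C@H:9]2C(F)(F)F)cc1`. The first reactant, `COc1ccc([C:8]#[N+:6][CH2-:4])cc1`, holds an open chain of three heavy atoms, C8, N6 and C4. As drawn, C8 is triply bonded to N6, N6 carries a formal positive charge, and C4 is a methylene end with a formal negative charge. C8 also bears a benzene ring, and this ring has a methoxy group para to C8. The second reactant, `FC(F)(F)[CH:9]=[CH2:5]`, consists of a carbon-carbon double bond with a trifluoromethyl group. C5 is its unsubstituted methylene end, and C9 bears one hydrogen and the trifluoromethyl group. Each end of the three-atom chain becomes bonded to one carbon of the double bond, so a ring closes.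

The product, `COc1ccc([C:8]2=[N:6][CH2:4][CH2:5][C@H:9]2C(F)(F)F)cc1`, carries no formal charges. Its new ring has five members, one nitrogen and four carbons. Within this ring, N6 stands between C8 and C4, doubly bonded to C8 and singly bonded to C4. The benzene ring with its methoxy group stays on C8, which is now a ring carbon. C9 keeps its hydrogen and its trifluoromethyl group, is bonded to C8 and C5, and is the one stereocentre drawn in the product. The benzene ring and the trifluoromethyl group therefore stand on neighbouring ring atoms. C4 and C5 are neighbouring methylene groups of the ring, and neither bears a substituent. A card of this reaction's class is counted over 36 reactions that we have computed ourselves, each with a path that joins its two ends; each is, as drawn, a 1,3-dipolar cycloaddition of a nitrile ylide to an alkene; all of them are computed here along the path that bonds the substituted carbon of the alkene to the nitrile carbon of the dipole, and pair a nitrile ylide with a 1,1-disubstituted alkene or a monosubstituted alkene. Energies are electronic energies at ωB97M-V/def2-TZVP//B3LYP-D3(BJ)/def2-SVP in the gas phase; a barrier counts from the separated molecules. Eight of ten barriers of the card lie between 0.2 kcal/mol and 10.2 kcal/mol; the median is 4.7 kcal/mol. As an estimate for a member left out, the median of the others has a mean absolute error of 3.7 kcal/mol; for 22% of the members it lies within two kcal/mol. The card's estimate for this reaction, made without it, comes to 4.9 kcal/mol. Its calculated barrier is 1.0 kcal/mol. This barrier lies inside the span in which eight of ten of the card's barriers lie. The estimate is 3.9 kcal/mol too high; this miss is about as large as the card's mean error, 3.7 kcal/mol. At the saddle point, C8-C9 measures 2.39 Å to 2.56 Å in eight of ten of the card's reactions, 2.48 Å by the card's estimate and 2.52 Å in the calculation; C4-C5 measures 2.36 Å to 2.51 Å in eight of ten of the card's reactions, 2.44 Å by the card's estimate and 2.44 Å in the calculation. Judged by how far the bond changes have come, the transition state is early.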